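A methyl group and a para-methoxyphenyl ring sit on the same ring carbon of the reactant, and that carbon has the ring nitrogen and a methylene group as its neighbours. The reactant holds a four-membered ring with one carbon-nitrogen double bond. The step is drawn as `COc1ccc([C@:6]2(C)[CH2:4][CH:7]=[N:8]2)cc1>>COc1ccc(/[C:6](C)=[N:8]\[CH:7]=[CH2:4])cc1`. In the labelled drawing, C6 bears the methyl group and the aryl ring and is bonded to N8 and to C4. C4 is the methylene group, bonded to C7, and C7 bears one hydrogen and is doubly bonded to N8. Reading across the arrow, C4-C6 breaks. C4-C7 rises to a double bond, N8-C6 rises to a double bond and C7-N8 drops to a single bond. The methyl group and the aryl ring stay on C6, which now stands at one end of an open chain. The step drawn here, read from left to right, is a four-electron ring opening of a 1-azetine.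

Between the two structures lies a saddle point, and one saddle point can carry several numbers, all correct. How high is it? From which minimum is the count taken? How far does the number move when the energy is recomputed on the same geometries at other levels, and how far when a continuum medium surrounds the molecule?

As a convention, barriers are counted from the reactant at its lowest located minimum; unless something else is named they are given in electronic energy, in the gas phase, at ωB97M-V/def2-TZVP//B3LYP-D3(BJ)/def2-SVP. On that footing, the step has a barrier of 37.4 kcal/mol in electronic energy above the reactant at its lowest located minimum at ωB97M-V/def2-TZVP//B3LYP-D3(BJ)/def2-SVP in the gas phase. The step starts from one molecule, and the zero belongs to that molecule. A second starting point lies on the path itself. The step also has a barrier of 37.4 kcal/mol in electronic energy above the minimum at the reactant end of the path at ωB97M-V/def2-TZVP//B3LYP-D3(BJ)/def2-SVP in the gas phase.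

Now the level of theory. With the saddle point and the minima on both sides kept as optimised at B3LYP-D3(BJ)/def2-SVP, the barrier in electronic energy above the reactant at its lowest located minimum in the gas phase comes to 32.7 kcal/mol at B3LYP-D3(BJ)/def2-SVP, 36.9 kcal/mol at M06-2X/def2-TZVP, 36.2 kcal/mol at PBE0-D3(BJ)/def2-SVP, 37.9 kcal/mol at ωB97X-D/def2-TZVP and 37.4 kcal/mol at ωB97M-V/def2-TZVP. Each of these can be set against the level on which the structures were optimised. Measured that way, going from B3LYP-D3(BJ)/def2-SVP to M06-2X/def2-TZVP//B3LYP-D3(BJ)/def2-SVP, in electronic energy in the gas phase, raises the barrier, counted from the reactant at its lowest located minimum, by 4.2 kcal/mol. In the same comparison, going from B3LYP-D3(BJ)/def2-SVP to PBE0-D3(BJ)/def2-SVP//B3LYP-D3(BJ)/def2-SVP, in electronic energy in the gas phase, raises the barrier, counted from the reactant at its lowest located minimum, by 3.5 kcal/mol. For the remaining functional, going from B3LYP-D3(BJ)/def2-SVP to ωB97X-D/def2-TZVP//B3LYP-D3(BJ)/def2-SVP, in electronic energy in the gas phase, raises the barrier, counted from the reactant at its lowest located minimum, by 5.2 kcal/mol.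

Last comes the surrounding medium, in two continuum descriptions for each of two solvents. With the first solvent, going from the gas phase to a conductor-like polarizable continuum model of acetonitrile at B3LYP-D3(BJ)/def2-SVP, in electronic energy, moves the barrier, counted from the reactant at its lowest located minimum, by 0.0 kcal/mol, which counts as about the same, and going from the gas phase to the SMD (solvation model based on density) continuum model of acetonitrile at B3LYP-D3(BJ)/def2-SVP, in electronic energy, moves the barrier, counted from the reactant at its lowest located minimum, by 0.7 kcal/mol, which counts as about the same. With the second, going from the gas phase to a conductor-like polarizable continuum model of toluene at B3LYP-D3(BJ)/def2-SVP, in electronic energy, moves the barrier, counted from the reactant at its lowest located minimum, by 0.1 kcal/mol, which counts as about the same, and going from the gas phase to the SMD (solvation model based on density) continuum model of toluene at B3LYP-D3(BJ)/def2-SVP, in electronic energy, moves the barrier, counted from the reactant at its lowest located minimum, by 0.7 kcal/mol, which counts as about the same.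

The path ends at the open chain `C=C/N=C(/C)c1ccc(OC)cc1`. The step has a reaction energy in electronic energy between the minima at the two ends of the path at ωB97M-V/def2-TZVP//B3LYP-D3(BJ)/def2-SVP in the gas phase that comes to -3.3 kcal/mol. The same step has a reaction energy in electronic energy between the minima at the two ends of the path at B3LYP-D3(BJ)/def2-SVP in the gas phase that comes to -8.6 kcal/mol.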